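Let us start with what stands on the board. The reactant `C[CH:3](C)[C@H:1]1O[C@H:4]1[CH3:8]` is a three-membered ring of C1, C4 and an oxygen. C1 carries C3, which bears two methyl groups and the hydrogen H3. C4 carries the methyl carbon C8, and H8 is one of the hydrogens on C8. On the product side we have `C[C:3](C)=[CH:1]O[CH:4]=[CH2:8]` and `[H][H]`. Reading one drawing against the other, C1-C4 breaks while the oxygen keeps both of its carbons. C3-H3 breaks and C8-H8 breaks. H3-H8 forms. C3-C1 rises to a double bond, and C4-C8 rises to a double bond. The six reacting atoms H3, C3, C1, C4, C8 and H8 close a ring of six at the transition state.

What would one say with the structures alone? The forecaster reasoned that three sigma bonds are traded for two pi bonds and the bond of dihydrogen. It expected the new bonds to be only partly made at the saddle, and the cost of the climb should therefore be far from ordinary. The forecaster thought that opening the small ring and the two methyl groups on C3 would take something off that cost. On the sequence, the forecaster argued that H3-H8 could close only once both hydrogens had loosened, so that C3-H3 should change before H3-H8. It reasoned that the ring bond would give way ahead of the hydrogen motions, so that the saddle should look like an opened ring with flattened carbons and come late. The forecaster concluded that a path with ring opening ahead of the hydrogens would run as two stages.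

Now we walk the path, and we need two conventions. On energies, what follows is electronic energy at B3LYP-D3(BJ)/def2-SVP in the gas phase wherever nothing else is named, with each barrier counted from the minimum at the reactant end of the path. On bonds, the bond orders are of Wiberg's kind, in the IAO basis.

We look at the start of the stretch and ask where the two hydrogens stand relative to each other and how long the ring bond is: at 4% of the stretch of the path in which the bonds change the electronic energy at B3LYP-D3(BJ)/def2-SVP in the gas phase is 31.3 kcal/mol above the minimum at the reactant end of the path, with H3-H8 at 1.58 Å (bond order 0.03), C3-H3 at 1.12 Å (0.88), C1-C4 at 1.73 Å (0.88), C8-H8 at 1.12 Å (0.91).

Next we go up to the top and look at the same four bonds again. Where is the top? The transition state lies at 49% of the stretch of the path in which the bonds change. In the optimised saddle geometry, at 49% of the stretch of the path in which the bonds change the electronic energy at B3LYP-D3(BJ)/def2-SVP in the gas phase is 74.0 kcal/mol above the minimum at the reactant end of the path, with H3-H8 at 0.91 Å (bond order 0.59), C3-H3 at 1.61 Å (0.30), C1-C4 at 1.87 Å (0.41), C8-H8 at 1.60 Å (0.32). Judged by these bond orders, the guess that the ring bond would give way ahead of the hydrogens does not hold, although that bond does lengthen early.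

The two bonds to hydrogen sit at opposite ends of the reacting chain. How do they behave relative to each other? The calculation finds that along the path C3-H3 and C8-H8 change together.

With the path walked, we can go through the four open points. The shape of the path: the blind forecast that the path would run in two stages does not hold: the path runs in one stage. As for C3-H3 against H3-H8, the forecast that C3-H3 would change before H3-H8 along the path has the numbers leaning in its favour: the bond orders at the saddle put C3-H3 ahead, though not by enough on every measure for a firm call. The forecast that the transition state would be late holds: judged by how far the bond changes have come, the transition state is late.

What is left is the height. The path's own top gives a barrier in electronic energy above the minimum at the reactant end of the path at B3LYP-D3(BJ)/def2-SVP in the gas phase that comes to 74.0 kcal/mol. A single point on the same geometry yields a barrier in electronic energy above the minimum at the reactant end of the path at ωB97M-V/def2-TZVP//B3LYP-D3(BJ)/def2-SVP in the gas phase that comes to 81.6 kcal/mol. Concerning that height, the blind forecast of 78.0 kcal/mol for the barrier in electronic energy above the minimum at the reactant end of the path at B3LYP-D3(BJ)/def2-SVP in the gas phase came out 4.0 kcal/mol too high.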